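The reaction as drawn: `c1c2c(c(cn(c2c(c(N2CC[N:3](CN3c4ccccc4C(C3=O)=O)[C@H](C2)C)c1F)F)CC)C(=O)O)=O.C[CH2:6][Br:4]>>CCn1cc(C(=O)O)c(=O)c2cc(F)c(N3CC[N@@+:3](CN4C(=O)C(=O)c5ccccc54)([CH2:6]C)[C@@H](C)C3)c(F)c21.[Br-:4]`. The substrate holds a six-membered ring with two nitrogens. One of them, N3, bears a ring methylene group, a ring carbon with a methyl group on it, and an outer methylene group joined to the nitrogen of a fused ring system with two neighbouring carbonyl groups. In the bromoethane, C6 bears a methyl group and Br4. In the product, N3 has four carbon neighbours and a positive formal charge, and the bromine has become a bromide ion. So N3-C6 forms and C6-Br4 breaks. The step is a displacement of halide from an alkyl halide by a tertiary amine.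

What is the barrier, and does one saddle point carry only one number? Before any figure: barriers count from the isolated molecules, as gas-phase electronic energy, where nothing else is named. Both geometries and energies come from OrbMol v2, a neural network potential. For this step the computation returns a barrier of 30.9 kcal/mol above the separated molecules, in electronic energy. The path was traced from one initial conformer.

What happens when the kind of energy changes? The treatment of low modes after Grimme gives each vibration an entropy between that of a harmonic oscillator and that of a free rotor, closer to the rotor the softer the vibration, while zero-point energy and enthalpy stay harmonic. In free energy (298 K, 1 atm, low modes treated after Grimme), the barrier counted from the separate molecules is 15.2 kcal/mol higher than in electronic energy. The same saddle point then stands at a barrier of 46.1 kcal/mol above the separate molecules, in free energy.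

From where is the barrier counted? The substrate and the bromoethane can be treated as two molecules apart or as one bound pair. For the pair, the calculation shows a barrier of 37.0 kcal/mol above the partners' complex, in electronic energy. Set side by side, the electronic barrier is 6.1 kcal/mol higher from the complex of both partners than from the separate molecules. The free-energy figure for the pair is a barrier of 39.0 kcal/mol above the partners' complex, in free energy. The potential was trained to match ωB97M-V/def2-TZVPD.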